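Question: how high is the barrier for the rearrangement of `C=[CH:4][N:1](N)C[CH:3]=[O:7]` to `C=COC1CN1N`, and what does each level of theory give for it?

At the saddle point the reacting atoms N1, C3, O7 and C4 form a ring of four atoms, and every bond that changes lies in it. The labelled reaction is `C=[CH:4][N:1](N)C[CH:3]=[O:7]>>C=[CH:4][O:7][CH:3]1C[N:1]1N`. In the reactant `C=[CH:4][N:1](N)C[CH:3]=[O:7]`, N1 carries the vinyl group through C4, an amino group, and a methylene group that leads on to the aldehyde carbon C3. In this step N1-C3 forms and C4-O7 forms, while N1-C4 breaks. C3-O7, drawn as a double bond in the aldehyde, drops to a single bond. The vinyl group thus passes from nitrogen to oxygen. N1, the methylene carbon and C3 are now joined to one another, so the product `C=[CH:4][O:7][CH:3]1C[N:1]1N` holds a three-membered ring, with the vinyl ether oxygen attached at C3 and the amino group still on N1.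

The saddle point and the minima on both sides of it were optimised at B3LYP-D3(BJ)/def2-SVP in the gas phase; each of the other levels is a single point on those geometries. Two things are open. How high is the barrier at each level? By how much does each of the other levels differ from the geometry's own? One convention comes before the energies: unless something else is named, an energy here is an electronic energy at B3LYP-D3(BJ)/def2-SVP in the gas phase, and a barrier is counted from the minimum at the reactant end of the path.

For the barrier, on the geometries optimised at B3LYP-D3(BJ)/def2-SVP, the saddle point's and those of the minima on both sides, the barrier in electronic energy above the minimum at the reactant end of the path in the gas phase comes to 83.9 kcal/mol at B3LYP-D3(BJ)/def2-SVP, 79.1 kcal/mol at M06-2X/def2-TZVP and 79.8 kcal/mol at ωB97M-V/def2-TZVP.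

The reaction energies come next. The geometry's own level yields a reaction energy in electronic energy between the minima at the two ends of the path at B3LYP-D3(BJ)/def2-SVP in the gas phase that comes to 28.6 kcal/mol. The next level has a reaction energy in electronic energy between the minima at the two ends of the path at M06-2X/def2-TZVP//B3LYP-D3(BJ)/def2-SVP in the gas phase that comes to 21.4 kcal/mol. The third single point returns a reaction energy in electronic energy between the minima at the two ends of the path at ωB97M-V/def2-TZVP//B3LYP-D3(BJ)/def2-SVP in the gas phase that comes to 24.1 kcal/mol.

Now the shifts of the barrier, in the same order of levels. Going from B3LYP-D3(BJ)/def2-SVP to M06-2X/def2-TZVP//B3LYP-D3(BJ)/def2-SVP, in electronic energy in the gas phase, lowers the barrier, counted from the minimum at the reactant end of the path, by 4.8 kcal/mol. Going from B3LYP-D3(BJ)/def2-SVP to ωB97M-V/def2-TZVP//B3LYP-D3(BJ)/def2-SVP, in electronic energy in the gas phase, lowers the barrier, counted from the minimum at the reactant end of the path, by 4.1 kcal/mol.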